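`C[CH2:6][C:2](C)(C[C:3](N)=[O:5])[OH:4]`

C6-C3 and O5-H4 have to be made and C2-C6 and O4-H4 have to be broken in `C[CH2:6][C:2](C)(C[C:3](N)=[O:5])[OH:4]>>C[CH2:6][C:3](N)(C[C:2](C)=[O:4])[OH:5]`: how high is the barrier of this step in two kinds of calculation, and what carries over to a next step of its class? In this step a carbon-carbon bond forms, a hydrogen-oxygen bond forms, a carbon-carbon bond breaks, a hydrogen-oxygen bond breaks, a carbon-oxygen single bond becomes a double bond and a carbon-oxygen double bond becomes a single bond; the steps of its class, steps that start from one molecule, taken from two public data sets and computed anew, all share this pattern of bonds between the same elements. The class takes in which changing bonds share an atom and leaves out all else in a structure; in size the members go up to 10 non-hydrogen atoms. The reactant is an open chain in which C2 and C3 are joined through one methylene group. C2 is a tertiary alcohol carbon: it bears a methyl group, the ethyl group whose methylene end is C6, and the hydroxyl oxygen O4, which carries H4. C3 is the carbonyl carbon of a primary amide: it bears an amino group and the double-bonded O5. C2-C6 breaks and C6-C3 forms, which carries the ethyl group from C2 to C3. O4-H4 breaks and O5-H4 forms, which carries H4 from O4 to O5. C2-O4 rises to a double bond and C3-O5 drops to a single bond. At the saddle point the reacting atoms C2, C6, C3, O5, H4 and O4 form a ring of six atoms. The product is a ketone at C2, and its C3 bears the ethyl group and the new hydroxyl group beside the amino group. On geometries from B3LYP-D3(BJ)/def2-SVP throughout: electronic energies in the gas phase, with barriers from the minimum at the reactant end of the path. At B3LYP-D3(BJ)/def2-SVP this step's barrier is 70.5 kcal/mol, at ωB97M-V/def2-TZVP 77.5 kcal/mol: a move by +7.0 kcal/mol. The 178 steps of its class computed alike show +4.3 kcal/mol in the median for that change, eight of ten between +1.9 kcal/mol and +7.0 kcal/mol: this step lies at the upper edge of that span. What carries over to a next step computed alike is the barrier at B3LYP-D3(BJ)/def2-SVP plus the class's median, with an allowance of 2.7 kcal/mol, as an estimate of the barrier at ωB97M-V/def2-TZVP: eight of ten or more of the counted steps lay inside. Left as it stands, this step's 70.5 kcal/mol at B3LYP-D3(BJ)/def2-SVP lies 7.0 kcal/mol from its barrier at ωB97M-V/def2-TZVP; once the median is added the distance is 2.7 kcal/mol (the sum: 74.8 kcal/mol): within the allowance. The 178 steps counted include this step.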